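`C[N:4]1[C:9](=[O:8])[C:5](=O)[C:2](Cl)=[C:3]1c1c(F)c(F)c(F)c(F)c1F>>C/[N:4]=[C:3](\c1c(F)c(F)c(F)c(F)c1F)[C:2](Cl)=[C:5]=O.[C-:9]#[O+:8]`

`CC(=O)c1ccc([C:3]2=[C:2](Cl)[C:5](=O)[C:9](=[O:8])[N:4]2C)cc1>>CC(=O)c1ccc(/[C:3]([C:2](Cl)=[C:5]=O)=[N:4]\C)cc1.[C-:9]#[O+:8]`

The two reactions shown share their class: either one, taken from left to right as drawn, is a loss of carbon monoxide from a pyrrole-2,3-dione to an imidoylketene.

The single change between the two structures is the group on C3: pentafluorophenyl in the pentafluorophenyl member, 4-acetylphenyl in the 4-acetylphenyl member. The left-hand side of each reaction is one molecule with a five-membered ring. Its ring runs through N4, C9, C5, C2 and C3; C9 and C5 each carry a carbonyl oxygen, and C2 carries the chlorine. The right-hand side is two molecules: an open-chain imidoylketene, and carbon monoxide, built from C9 and O8. In both members two bonds break, N4-C9 and C9-C5, and the ring is gone. The right-hand side joins no two atoms that were unbonded on the left; its new features are bonds of changed order. N4-C3 rises to a double bond, the imidoyl unit of the product. C5-C2 rises to a double bond, the carbon-carbon bond of the ketene unit. C2-C3 drops to a single bond. C9-O8, a double bond on the left, is a triple bond on the right, with a formal negative charge on C9 and a formal positive charge on O8. The varied group stands on C3 on both sides, and C3 is itself an atom whose bonds change. The broken bonds lie further off: N4-C9 starts at the atom next to C3, and C9-C5 lies one bond beyond it.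

Gas phase and electronic energy are common to the four reaction energies; which member has the lower, that is the more negative, reaction energy is said only for differences above 1.0 kcal/mol; the structures of reactants and products were optimised once, at B3LYP-D3(BJ)/def2-SVP, and both levels use them; either member's reaction energy is a difference between the separate, relaxed molecules of the two sides: right-hand side less left-hand side.

At B3LYP-D3(BJ)/def2-SVP the pentafluorophenyl member shows a reaction energy of 43.8 kcal/mol, the 4-acetylphenyl member one of 46.5 kcal/mol; the difference comes to 2.7 kcal/mol, and the lower value belongs to the pentafluorophenyl member.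

At B3LYP-D3(BJ)/def2-TZVP the reaction energy of the pentafluorophenyl member is 35.1 kcal/mol and that of the 4-acetylphenyl member 37.9 kcal/mol; the two differ by 2.8 kcal/mol, with the pentafluorophenyl member the lower.

The difference, the 4-acetylphenyl member's reaction energy less the pentafluorophenyl member's, is itself a reaction energy: that of a formal exchange, the 4-acetylphenyl member's reaction run forwards and the pentafluorophenyl member's run backwards.

From B3LYP-D3(BJ)/def2-SVP to B3LYP-D3(BJ)/def2-TZVP, -8.7 kcal/mol is the shift of the pentafluorophenyl member's reaction energy and -8.6 kcal/mol that of the 4-acetylphenyl member's; the difference between the two changes by 0.1 kcal/mol, from +2.7 kcal/mol to +2.8 kcal/mol.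

In this class, where 202 pairs of 139 reactions are counted, signs aside, the median is 9.1 kcal/mol for a reaction energy's shift and 0.3 kcal/mol for a difference's change, and 0.5 kcal/mol bounds the change in eight pairs out of ten; 150 pairs can be ranked at B3LYP-D3(BJ)/def2-SVP, and at B3LYP-D3(BJ)/def2-TZVP the ranking is unchanged in 143, reversed in none and lost, as too close, in 7; this pair is part of that count.

For one more pair from the class, the difference at B3LYP-D3(BJ)/def2-TZVP can be put equal to the one at B3LYP-D3(BJ)/def2-SVP, a rule that is off by 0.5 kcal/mol or less eight times out of ten; in 143 of the 150 ranked pairs the lower member stays the same; for a single reaction energy the median shift is 9.1 kcal/mol, two times the difference's 0.3 kcal/mol or more; the counts compare one setting with the other and give no verdict on either level.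

This pair: a change of 0.1 kcal/mol in the difference, within the 0.5 kcal/mol that covers eight pairs in ten; at B3LYP-D3(BJ)/def2-SVP as at B3LYP-D3(BJ)/def2-TZVP, the lower reaction energy belongs to the pentafluorophenyl member.

How often such an estimate holds was counted on some computed cases of the class; for further cases it may hold less often.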